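`C=C/[CH:3]=[N+:7](/C)[O-:4].CO[C:5](C)=[CH2:8]>>C=C[C@@H:3]1[N:7](C)[O:4][CH2:8][C@:5]1(C)OC`

`C=C/[CH:3]=[N+:7](/C)[O-:4].C[C:5](CO)=[CH2:8]>>C=C[C@@H:3]1[N:7](C)[O:4][CH2:8][C@:5]1(C)CO`

The two reactions shown share their class: either one, taken from left to right as drawn, is a 1,3-dipolar cycloaddition of a nitrone to an alkene.

The single change between the two reactions is the group on C5 of the alkene: a methoxy group in the methoxy member, a hydroxymethyl group in the hydroxymethyl member. On the left-hand side of each reaction stand two separate molecules. One is the same nitrone in both members, with a double bond C3-N7, a positive formal charge on N7, a negative formal charge on O4, a vinyl group on C3 and a methyl group on N7. The other is the alkene, with a double bond C5-C8, where C8 is a terminal methylene carbon and C5 carries a methyl group and the changed group. On the right-hand side stands one molecule, a ring of five atoms, C3, N7, O4, C8 and C5 in that order, with the formal charges gone. Two bonds are new on that side, C3-C5 and O4-C8. C3-N7 drops to a single bond, and C5-C8 drops to a single bond. The changed group sits on C5 on both sides, an atom whose bonds change. In the methoxy member its oxygen is bonded to C5 directly; in the hydroxymethyl member a methylene carbon is bonded to C5 and the oxygen to that carbon, one atom off.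

What is compared throughout is the electronic reaction energy in the gas phase; lower means further towards the negative; at 1.0 kcal/mol or less apart, two reaction energies are too close to call; right-hand side less left-hand side, taken between the separate, relaxed molecules of the two sides: that is either member's reaction energy; at neither level is a structure relaxed again: reactants and products stand as optimised at B3LYP-D3(BJ)/def2-SVP.

The reaction energies at B3LYP/def2-SVP are -6.4 kcal/mol (the methoxy member) and -16.9 kcal/mol (the hydroxymethyl member), so that the hydroxymethyl member lies 10.5 kcal/mol lower.

Taken at B3LYP-D3(BJ)/def2-SVP, the reaction energy is -15.4 kcal/mol in the methoxy member's case and -26.6 kcal/mol in the hydroxymethyl member's; the hydroxymethyl member's reaction energy is the lower of the two, by 11.2 kcal/mol.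

The hydroxymethyl member's reaction energy less the methoxy member's equals the energy of an exchange on paper, in which the hydroxymethyl member's reaction runs forwards and the methoxy member's backwards.

The shifts from B3LYP/def2-SVP to B3LYP-D3(BJ)/def2-SVP are -9.0 kcal/mol (the methoxy member) and -9.7 kcal/mol (the hydroxymethyl member); the difference between the two changes by 0.7 kcal/mol, from -10.5 kcal/mol to -11.2 kcal/mol.

From 654 reactions of this class 542 pairs were formed and counted: one reaction energy shifts by 7.2 kcal/mol and a pair's difference by 0.6 kcal/mol (median sizes); in eight pairs out of ten the difference changes by 1.2 kcal/mol at most; for the 382 pairs that can be ranked at B3LYP/def2-SVP, the ranking at B3LYP-D3(BJ)/def2-SVP is the same in 344, reversed in 2 and too close to call in 36; this pair is one of the pairs counted for the class.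

For a pair of the class that was not counted, take the difference at B3LYP-D3(BJ)/def2-SVP to be its value at B3LYP/def2-SVP: within 1.2 kcal/mol of that value eight times out of ten; the ranking is kept in 344 of 382 ranked pairs; single reaction energies are shifted at least twice as much, 7.2 kcal/mol against 0.6 kcal/mol in the median; what is measured is the change of level, not the error of either level.

This pair: a change of 0.7 kcal/mol in the difference, within the 1.2 kcal/mol that covers eight pairs in ten; at B3LYP/def2-SVP as at B3LYP-D3(BJ)/def2-SVP, the lower reaction energy belongs to the hydroxymethyl member.

How often such an estimate holds was counted on some computed cases of the class; for further cases it may hold less often.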